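For the step `C[C:6]1=[CH:8][C:7](=O)[C@H:5]1c1cccnc1>>C/[C:6]([CH:8]=[C:7]=O)=[CH:5]\c1cccnc1`, how high is the barrier, and what allowance belongs to a next step of its class? C5 carries a hydrogen and a pyridine ring bound through the carbon meta to its nitrogen, and it is a stereocentre. C6, its neighbour in the four-membered ring, carries a methyl group, and C7, its other neighbour, carries the carbonyl oxygen. As drawn, from left to right, this step is an electrocyclic ring opening of a cyclobutenone to a vinylketene. The reactant's ring consists of C5, C6, C8 and C7, with a double bond between C6 and C8, and C8 bears one hydrogen. C7-C5 breaks and the ring opens. C6-C5 rises to a double bond, C8-C6 drops to a single bond, and C7-C8 rises to a double bond. In the open-chain product, C7 bears C8 and the oxygen through two cumulated double bonds, as the ketene carbon, while C5 is now an alkene carbon bearing its hydrogen and the pyridine ring. Gas phase, electronic energies, barriers from the minimum at the reactant end of the path; the geometries come from B3LYP-D3(BJ)/def2-SVP. This step's barrier reads 20.6 kcal/mol at B3LYP-D3(BJ)/def2-SVP and 19.3 kcal/mol at B3LYP-D3(BJ)/def2-TZVP, a move by -1.3 kcal/mol. The class's own record, 96 steps computed alike: a median move of -1.4 kcal/mol, eight of ten from -1.9 kcal/mol to -1.1 kcal/mol: this step lies inside that span. To estimate the barrier at B3LYP-D3(BJ)/def2-TZVP of a next step computed alike, take its barrier at B3LYP-D3(BJ)/def2-SVP, add the median of the class and keep 0.5 kcal/mol as allowance; eight of ten or more of the counted steps lay inside. On this step itself the barrier at B3LYP-D3(BJ)/def2-SVP lies 1.3 kcal/mol from the one at B3LYP-D3(BJ)/def2-TZVP; the median added brings it to 19.2 kcal/mol, 0.1 kcal/mol away: within the allowance. This step belongs to the 96 steps counted.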